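`c1ccc([C:2]#[N+:8][S-:6])cc1.c1coc(C[C:4]#[CH:7])n1`

Two bonds have to be made in this step, C2-C4 and S6-C7, and none is drawn as broken: `c1ccc([C:2]#[N+:8][S-:6])cc1.c1coc(C[C:4]#[CH:7])n1>>c1ccc(-[c:2]2[n:8][s:6][cH:7][c:4]2Cc2ncco2)cc1`.

In `[S-:6][N+:8]#[C:2]c1ccccc1` a phenyl ring stands on C2, C2 is joined to N8 by a triple bond, and N8, with a formal positive charge, is joined to S6, which bears a formal negative charge. In `[CH:7]#[C:4]Cc1ncco1` the triple bond runs between C4 and C7. C7 is the terminal carbon and carries a hydrogen, and C4 carries a methylene group attached to a five-membered ring with one oxygen and one nitrogen in it.

C2 is joined to C4 and S6 to C7, so a ring closes through C2, N8, S6, C7 and C4. The product `c1ccc(-[c:2]2[n:8][s:6][cH:7][c:4]2Cc2ncco2)cc1` holds a new five-membered ring, which bears the phenyl group and the methylene group on neighbouring carbons. C2-N8 and C4-C7 are drawn triple in the reactants and stand inside that ring in the product. The formal charges on N8 and S6 are gone in the product as drawn, and C7 keeps its hydrogen. The phenyl ring and the ring on the methylene group are drawn alike on both sides of the arrow.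

As drawn, from left to right, this step is a 1,3-dipolar cycloaddition of a nitrile sulfide to an alkyne.

Two conventions hold for all that comes now. Unless something else is named, an energy here is an electronic energy at B3LYP-D3(BJ)/def2-SVP in the gas phase and a barrier is counted from the complex of the two partners. The bond orders are of Wiberg's kind, in the IAO basis.

Look at the pairs C2-C4 and S6-C7: once 2% of the stretch of the path in which the bonds change lies behind, the electronic energy at B3LYP-D3(BJ)/def2-SVP in the gas phase has come to 10.9 kcal/mol above the complex of the two partners; C2-C4 measures 2.67 Å (bond order 0.06), S6-C7 measures 2.84 Å (0.09).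

Where on this stretch does the transition state lie? 25% of the stretch of the path in which the bonds change lies before the transition state. Judged by how far the bond changes have come at the transition state, 20% on average (under 40% early, over 60% late), the transition state is early; the per cent of the stretch says where it lies on the way, which is another measure.

How high is the saddle point? The climb to it comes out as a barrier of 15.6 kcal/mol at B3LYP-D3(BJ)/def2-SVP in the gas phase, in electronic energy, above the complex of the two partners. Beside it stands a barrier of 17.8 kcal/mol at ωB97M-V/def2-TZVP//B3LYP-D3(BJ)/def2-SVP in the gas phase, in electronic energy, above the complex of the two partners.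

The path has a single stage. Then look at C2-C4 and S6-C7 once more: once 74% of the stretch of the path in which the bonds change lies behind, the electronic energy at B3LYP-D3(BJ)/def2-SVP in the gas phase has come to 31.3 kcal/mol below the complex of the two partners; C2-C4 measures 1.61 Å (bond order 1.00), S6-C7 measures 2.20 Å (0.91).

The point at 74% of that stretch is not the path's end: its energy stands 39.1 kcal/mol above the minimum at the product end of the path. The calculation finds a reaction energy of -70.4 kcal/mol at B3LYP-D3(BJ)/def2-SVP in the gas phase, in electronic energy, between the minima at the two ends of the path. On the same geometries the more reliable ωB97M-V/def2-TZVP gives this step a reaction energy of -78.8 kcal/mol.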